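Let's read this one together, class: `CC(=O)[N-:8]/[N+:4](C)=[N:6]/C.CC(=O)O[CH:2]=[CH2:7]>>CC(=O)O[C@H:2]1[N:8](C(C)=O)[N:4](C)[N:6](C)[CH2:7]1`. What sits on the reacting atoms of the left-hand partner? You have a chain of three nitrogens: N8, N4 and N6. N8 carries an acetyl group and a formal negative charge, which puts a carbonyl carbon right next to that nitrogen. N4, in the middle of the chain, carries a methyl group and a formal positive charge. N6 carries a methyl group too, and a double bond joins it to N4. The partner as a whole is neutral, with its plus and its minus on neighbouring atoms.

And the other partner? It is a two-carbon alkene. C2 bears a hydrogen and an acetoxy group, attached through oxygen, and C7 is an unsubstituted methylene end.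

So what happens across the arrow? Trace the atoms on the right-hand side, and you find N8 bonded to C2 and N6 bonded to C7. Two bonds form, one at each end of the nitrogen chain. Walk round the product's ring: C2, N8, N4, N6, C7 and back to C2, five atoms in all. Every group stays on its atom: the acetyl group on N8, the methyl groups on N4 and N6, the acetoxy group on C2. As drawn, the product bears no formal charges, and each of its three ring nitrogens has three single bonds. C2 now has four different substituents and is a stereocentre as drawn.

At the saddle point, the reacting atoms form a ring of five atoms, and the shape is exo. How high is the pass that leads to this ring?

Energies are electronic, at B3LYP-D3(BJ)/def2-SVP; the barrier is counted from the complex of the two partners; each number in a solvent rests on single points at the gas-phase geometries and is set against the gas phase; 0.5 kcal/mol or less counts as about the same. The calculation gives a barrier of 18.4 kcal/mol in the gas phase for this step. For acetonitrile, the conductor-like model lowers the barrier by 1.1 kcal/mol; SMD lowers it by 1.5 kcal/mol. For toluene, the conductor-like model lowers the barrier by 0.6 kcal/mol; SMD lowers it by 1.1 kcal/mol. In the conductor-like model the barrier comes out about the same in acetonitrile and in toluene: 0.5 kcal/mol apart. Charges are IAO charges. The labelled atoms are N8, N4 and N6 of the nitrogen chain and C2 and C7 of the alkene; N6-C7 and N8-C2 form, N6-N4 and C7-C2 each drops to a single bond, and N4-N8 is drawn single on both sides. Signs aside, the labelled atoms bear 0.28 e less charge at the transition state than at the reactant end of the path. Of every 100 steps computed alike whose labelled atoms bear over 0.10 e less charge, signs aside, at the transition state, acetonitrile in the conductor-like model lowers the barrier in 31, leaves it about the same in 35 and raises it in 34: this step is one of the 31 with the lower barrier; in SMD acetonitrile lowers this step's barrier.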